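Notes to self on one pair: same ylide, two alkenes. The azomethine ylide `C/[N+:3]([CH2-:5])=[CH:2]/C` has N3 in the middle with a methyl on it, a bare methylene end at C5, and a carbon bearing one methyl at C2. The first alkene is `C[C:6](C)=[CH:9]CC#N`, the second `C[C:6](C)=[CH:9][N+](=O)[O-]`. In both, C6 carries two methyl groups and C9 carries one hydrogen plus the group that varies. Drawn out for the cyanomethyl member, the reaction is `C/[N+:3]([CH2-:5])=[CH:2]/C.C[C:6](C)=[CH:9]CC#N>>C[N:3]1[CH2:5][C@@H:9](CC#N)[C:6](C)(C)[C@H:2]1C`. C2-C6 forms and C5-C9 forms, while C6-C9 drops to a single bond and C2-N3 drops to a single bond. The product has a ring of five atoms, nitrogen included.

The change sits on C9, an atom that gains a bond. In the cyanomethyl member a methylene stands between C9 and the cyano group; in the nitro member the nitrogen of the nitro group is bonded to C9 itself.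

The forecaster reasoned that the ylide ends were electron rich and that the ylide would react best with an alkene offering a low-lying empty orbital. It reasoned that the methyl groups on C6 would act alike in both members and cancel in the comparison. The methylene should insulate the cyano group from the double bond, leaving an ordinary alkyl-substituted alkene that would pair poorly with the ylide. The nitro group should conjugate with the double bond, lower the empty orbital strongly and, the forecaster mistakenly thought, make C9 markedly electrophilic; the electrophilic end of this nitroalkene is the far carbon, C6. The forecaster concluded that the nitro member would have the lower barrier and would lie below the other by a definite gap.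

Unless something else is named, barriers are counted from the separated molecules and given in electronic energy, in the gas phase, at ωB97M-V/def2-TZVP//B3LYP-D3(BJ)/def2-SVP. On the direction, the blind forecast that the nitro member would have the lower barrier holds: the barrier in electronic energy above the separated molecules at ωB97M-V/def2-TZVP//B3LYP-D3(BJ)/def2-SVP in the gas phase for the nitro member, -2.3 kcal/mol, is lower than that for the cyanomethyl member, 4.4 kcal/mol. The blind forecast of 10.0 kcal/mol for the gap by which the nitro member would lie below the other, both barriers taken in electronic energy above the separated molecules at ωB97M-V/def2-TZVP//B3LYP-D3(BJ)/def2-SVP in the gas phase, came out 3.3 kcal/mol too large. In the calculation, the barrier in electronic energy above the separated molecules at ωB97M-V/def2-TZVP//B3LYP-D3(BJ)/def2-SVP in the gas phase of the nitro member lies 6.7 kcal/mol below that of the cyanomethyl member.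

Now the saddle points themselves. By bond order is meant the Wiberg bond order in the IAO basis, at B3LYP-D3(BJ)/def2-SVP. The shape is exo in the cyanomethyl member and exo in the nitro member, with the reacting atoms in a ring of five atoms each time. The transition state is early in both members.

The varied group stands on C9. The bond to look at now is C5-C9, the one that ends on that atom. The share of its change in bond order that C5-C9 has made at the transition state of the nitro member, 13%, is smaller than that at the transition state of the cyanomethyl member, 27%. Then the C6 end of the alkene: the share of its change in bond order that C2-C6 has made at the transition state of the cyanomethyl member, 26%, and that at the transition state of the nitro member, 23%, are about the same. Over the pair of bonds, the mean share of their change in bond order that the two forming bonds have made at the transition state of the cyanomethyl member, 27%, is larger than that at the transition state of the nitro member, 18%. At the transition state of the cyanomethyl member, C5-C9 and C2-C6 are about equally far along.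

How evenly do the two forming bonds change in each member? The synchronicity at the transition state of the nitro member, 0.71, is smaller than that at the transition state of the cyanomethyl member, 0.99. And where does each step end? The reaction energy in electronic energy between the separate, relaxed molecules of the two sides at ωB97M-V/def2-TZVP//B3LYP-D3(BJ)/def2-SVP in the gas phase for the nitro member, -72.1 kcal/mol, is lower than that for the cyanomethyl member, -70.8 kcal/mol.

Does the barrier go along with how far C5-C9 has come at the transition state?

In this pair the lower barrier in electronic energy above the separated molecules at ωB97M-V/def2-TZVP//B3LYP-D3(BJ)/def2-SVP in the gas phase goes with the smaller share of its change in bond order that C5-C9 has made at the transition state.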